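An aldehyde group and a propyl chain share one carbon, and that carbon also carries a hydroxyl group and a methyl group. The reaction as drawn is `CC(O)(C[CH2:2]C)[CH:1]=[O:5]>>CC1(O)C[CH:2](C)[CH:1]1[OH:5]`. The steps of its class are taken from two public data sets and computed anew: those in which the same pattern of bonds between the same elements forms, breaks and changes in order.

The aldehyde carbon is C1 and its oxygen is O5. C1 carries one hydrogen of its own and is joined to the carbon that bears the hydroxyl and methyl groups, a carbon with no hydrogen on it. C2 is the middle carbon of the propyl chain, a methylene group with the chain's methyl group on one side and the chain's other methylene group on the other. H2 is one of the two hydrogens on C2. Two carbons stand between C1 and C2: the one with the hydroxyl group and the methylene group next to it. The reactant has no ring, and both reacting ends lie in this one molecule.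

Two bonds form and one breaks. C2-H2 breaks, and O5-H2 forms as a new bond. C2-C1 forms as a new bond, and C1-O5 drops to a single bond. At the saddle point the reacting atoms C1, C2, H2 and O5 form a ring of four atoms.

The product `C[CH:2]1CC(C)(O)[CH:1]1[OH:5]` has a new four-membered ring of carbon atoms, a cyclobutane, and O5 with H2 is now a hydroxyl group on C1. C2 bears its methyl group and one hydrogen. The first hydroxyl group and the methyl group beside it stay on their carbon, and no bond to them changes.

Gas phase, electronic energies, barriers from the minimum at the reactant end of the path; the geometries come from B3LYP-D3(BJ)/def2-SVP. This step's barrier is 83.5 kcal/mol at M06-2X/def2-TZVP and 83.2 kcal/mol at ωB97M-V/def2-TZVP: it moves by -0.3 kcal/mol. Eight of ten of the 95 steps of its class computed alike show a move between -1.8 kcal/mol and +0.6 kcal/mol, with a median of -0.4 kcal/mol: this step lies inside that span. A small median move, -0.4 kcal/mol: what counts on a next step of this class computed alike is the allowance, 1.4 kcal/mol around the barrier at M06-2X/def2-TZVP with the median added: it held in eight of ten or more of these steps. For this step too the sum came within the allowance: 83.1 kcal/mol, 0.1 kcal/mol from its barrier at ωB97M-V/def2-TZVP; taken as it is, the barrier at M06-2X/def2-TZVP misses that at ωB97M-V/def2-TZVP by 0.3 kcal/mol; this step is itself among the 95 steps counted.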